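On the board we have `C[C:2]1=[CH:7][C:5](=O)[C@@H:4]1C1OCCO1>>C/[C:2]([CH:7]=[C:5]=O)=[CH:4]/C1OCCO1`. Let us read the left side first. The ring has four atoms: C2, C7, C5 and C4. C2 carries a methyl group and is double-bonded to C7, which carries one hydrogen. C5 is the carbonyl carbon. C4 is the saturated ring carbon, with one hydrogen and a dioxolane ring attached through the carbon between that ring's two oxygens.

Now we read across the arrow. C5-C4 breaks, C5-C7 rises to a double bond, C2-C4 rises to a double bond, and C7-C2 drops to a single bond. The product is drawn with the dioxolane ring across the new double bond from the methyl group.

The step drawn here, read from left to right, is an electrocyclic ring opening of a cyclobutenone to a vinylketene.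

The forecaster reasoned that the dioxolane ring on C4 turns inward during the opening. That inward turn should cost energy, and it should push the ring toward the ketene arm. The forecaster expected a barrier that carries this cost. Losing the four-membered ring should help the reaction energy. The forecaster argued that the ketene should be electronically less stabilised than the carbonyl, and that the cis arrangement should add a penalty. The forecaster concluded that the product should lie above the reactant.

To name a height, we fix our terms: unless something else is named, an energy here is an electronic energy at ωB97M-V/def2-TZVP on geometries from B3LYP-D3(BJ)/def2-SVP in the gas phase, and a barrier is counted from the reactant at its lowest located minimum. The calculation arrives at a barrier of 32.2 kcal/mol in electronic energy above the reactant at its lowest located minimum at ωB97M-V/def2-TZVP//B3LYP-D3(BJ)/def2-SVP in the gas phase. The blind forecast of 35.0 kcal/mol for the barrier in electronic energy above the reactant at its lowest located minimum at ωB97M-V/def2-TZVP//B3LYP-D3(BJ)/def2-SVP in the gas phase was 2.8 kcal/mol too high.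

Where do we start the count? The minimum at the reactant end of the path is a starting point of its own, and from it we count a barrier of 32.4 kcal/mol in electronic energy above the minimum at the reactant end of the path at ωB97M-V/def2-TZVP//B3LYP-D3(BJ)/def2-SVP in the gas phase.

Next we keep the same structures and change the method. On the geometries optimised at B3LYP-D3(BJ)/def2-SVP, the saddle point's and those of the minima on both sides, the barrier in electronic energy above the reactant at its lowest located minimum in the gas phase comes to 29.6 kcal/mol at B3LYP-D3(BJ)/def2-SVP, 31.6 kcal/mol at M06-2X/def2-TZVP, 33.7 kcal/mol at ωB97X-D/6-311+G(d,p) and 32.2 kcal/mol at ωB97M-V/def2-TZVP. We can take the shifts one at a time. In electronic energy in the gas phase, the change from B3LYP-D3(BJ)/def2-SVP to M06-2X/def2-TZVP//B3LYP-D3(BJ)/def2-SVP raises the barrier, counted from the reactant at its lowest located minimum, by 2.0 kcal/mol. In electronic energy in the gas phase, the change from B3LYP-D3(BJ)/def2-SVP to ωB97X-D/6-311+G(d,p)//B3LYP-D3(BJ)/def2-SVP raises the barrier, counted from the reactant at its lowest located minimum, by 4.1 kcal/mol.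

Where does the step lead? We find a reaction energy in electronic energy between the minima at the two ends of the path at ωB97M-V/def2-TZVP//B3LYP-D3(BJ)/def2-SVP in the gas phase that comes to 3.6 kcal/mol. We also have a reaction energy in electronic energy between the minima at the two ends of the path at B3LYP-D3(BJ)/def2-SVP in the gas phase that comes to 0.5 kcal/mol. The calculation adds a reaction energy in electronic energy between the separate, relaxed molecules of the two sides at ωB97M-V/def2-TZVP//B3LYP-D3(BJ)/def2-SVP in the gas phase that comes to 1.9 kcal/mol. The blind forecast of 5.0 kcal/mol for the reaction energy in electronic energy between the separate, relaxed molecules of the two sides at ωB97M-V/def2-TZVP//B3LYP-D3(BJ)/def2-SVP in the gas phase was 3.1 kcal/mol too high.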